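Start where nothing has yet changed and ask only what the drawings allow. One partner is `N#C[C:6]#[N+:9][O-:8]`, a chain in which a cyano group sits on C6, C6 is drawn with a triple bond to N9, and N9 carries a positive formal charge next to the negative O8. The other partner is `O=C1C=C(F)C(=O)[CH:1]=[CH:5]1`, a six-membered ring with two carbonyl groups, a fluorine on one ring double bond, and two plain hydrogen-bearing carbons, C1 and C5, on the other. The product is `N#C[C:6]1=[N:9][O:8][C@@H:5]2C(=O)C=C(F)C(=O)[C@H:1]12`.

What has to happen between these drawings? C6-C1 forms and O8-C5 forms. C6-N9 drops to a double bond, and C1-C5 drops to a single bond. The reacting atoms C1, C5, O8, N9 and C6 make up a ring of five atoms at the transition state.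

That leaves things the drawings cannot tell. How high is the climb? Where on the path does the transition state lie? How far has each new bond come at a given place? Does the path contain a halt between the closing of the two bonds?

Two conventions must be fixed, or the numbers mean nothing. For bonding, the charges are IAO charges and the bond orders are of Wiberg's kind, in the IAO basis. For energies, barriers are counted from the complex of the two partners; unless something else is named they are given in electronic energy, in the gas phase, at B3LYP-D3(BJ)/def2-SVP.

Now to the reactant end of the stretch, where the thing to look at is the pair of gaps between the chain ends and the ring carbons: 2% into the stretch of the path in which the bonds change, the electronic energy at B3LYP-D3(BJ)/def2-SVP in the gas phase stands at 7.8 kcal/mol above the complex of the two partners; C6-C1 is 2.58 Å long (bond order 0.05), O8-C5 is 2.56 Å long (0.05).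

On the question of a halt, the path runs in one stage. What needs to be known next is the place of the top, and the transition state lies at 35% of the stretch of the path in which the bonds change. There the two gaps are again what to inspect: 35% into the stretch of the path in which the bonds change, the electronic energy at B3LYP-D3(BJ)/def2-SVP in the gas phase stands at 14.7 kcal/mol above the complex of the two partners; C6-C1 is 2.18 Å long (bond order 0.30), O8-C5 is 2.29 Å long (0.23). A sceptic asks whether that place counts by distance travelled or by bonding, and judged by how far the bond changes have come, the transition state is early.

How much is the height itself to be trusted? The geometry's own method yields a barrier in electronic energy above the complex of the two partners at B3LYP-D3(BJ)/def2-SVP in the gas phase that comes to 14.7 kcal/mol. A second method on the same geometries returns a barrier in electronic energy above the complex of the two partners at ωB97M-V/def2-TZVP//B3LYP-D3(BJ)/def2-SVP in the gas phase that comes to 16.2 kcal/mol.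

Past the top, the question for each new bond is where its change reaches the midpoint. For the carbon-carbon bond, C6-C1 is half changed at 47% of the stretch of the path in which the bonds change. For the oxygen-carbon bond, O8-C5 is half changed at 57% of that stretch.

What remains is the product end, where the lengths and bond orders of the two new bonds and the energy are the things to read: 96% into the stretch of the path in which the bonds change, the electronic energy at B3LYP-D3(BJ)/def2-SVP in the gas phase stands at 19.4 kcal/mol below the complex of the two partners; C6-C1 is 1.56 Å long (bond order 0.92), O8-C5 is 1.66 Å long (0.79).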